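`O=C1CC[N+:3](=[CH2:9])[N-:5]1.C/[CH:8]=[CH:2]\C=O`

One group separates the two reactions: the substituent on C2 of the alkene is formyl in the one member and propanoyl in the other. The ring `C=[N+]1CCC(=O)[N-]1` is common to both, and the methyl group on C8 stays as well. The formyl member is drawn as `O=C1CC[N+:3](=[CH2:9])[N-:5]1.C/[CH:8]=[CH:2]\C=O>>C[C@@H:8]1[CH2:9][N:3]2CCC(=O)[N:5]2[C@@H:2]1C=O`, and the propanoyl member as `O=C1CC[N+:3](=[CH2:9])[N-:5]1.CCC(=O)/[CH:2]=[CH:8]\C>>CCC(=O)[C@H:2]1[N:5]2C(=O)CC[N:3]2[CH2:9][C@H:8]1C`. Read atom by atom, these drawings join the methylene carbon C9 to C8 and the ring nitrogen N5 to C2: C9-C8 and N5-C2 form in the same step. C9-N3 drops to a single bond, and C8-C2 drops to a single bond. The varied group sits directly on C2, an atom that gains a bond. Its carbonyl carbon is no reacting atom; in the formyl member that carbon carries a hydrogen, and in the propanoyl member an ethyl group.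

What does this exchange do to the barrier, what happens at each transition state, and where does each step end? For the energies, what follows is electronic energy at ωB97M-V/def2-TZVP on geometries from B3LYP-D3(BJ)/def2-SVP in the gas phase, with each barrier counted from the separated molecules, wherever nothing else is named. In the calculation, from the formyl member to the propanoyl member the barrier in electronic energy above the separated molecules at ωB97M-V/def2-TZVP//B3LYP-D3(BJ)/def2-SVP in the gas phase goes down by 1.5 kcal/mol, from 7.7 kcal/mol to 6.2 kcal/mol.

The transition state of the formyl member is exo and s-cis, and that of the propanoyl member is exo and s-cis. For what comes next, charges are IAO charges and bond orders are Wiberg bond orders in the IAO basis, at B3LYP-D3(BJ)/def2-SVP. The atom carrying the changed group is C2, and the new bond there is N5-C2. Its counterpart at the other end of the alkene is C9-C8. Which of the two has come further at each transition state? C9-C8 is further along than N5-C2 at the transition state of the formyl member, and C9-C8 is further along than N5-C2 at the transition state of the propanoyl member. How far along the path do the two saddle points lie? The transition state is early in both members. Set side by side, the two members are about the same in the mean share of their change in bond order that the two forming bonds have made, the charge on C9, the charge on N5, the charge on C8, the charge on C2 and the synchronicity, all at the transition state.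

Where the step ends, the calculation finds that the reaction energy in electronic energy between the separate, relaxed molecules of the two sides at ωB97M-V/def2-TZVP//B3LYP-D3(BJ)/def2-SVP in the gas phase for the formyl member, -43.0 kcal/mol, is higher than that for the propanoyl member, -45.6 kcal/mol. For the barriers, the calculation also finds that the barrier in electronic energy above the separated molecules at B3LYP-D3(BJ)/def2-SVP in the gas phase for the propanoyl member, 0.4 kcal/mol, is lower than that for the formyl member, 2.6 kcal/mol.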